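`O=[S:1]1(=O)[CH2:5][CH:4]=[CH:7][C@H:8]1c1ccc(Br)cc1>>O=[S:1]=O.Brc1ccc(/[CH:8]=[CH:7]/[CH:4]=[CH2:5])cc1`

`O=[S:1]1(=O)[CH2:5][CH:4]=[CH:7][C@H:8]1Cl>>O=[S:1]=O.Cl/[CH:8]=[CH:7]/[CH:4]=[CH2:5]`

As drawn, from left to right, either reaction is a cheletropic loss of sulfur dioxide from a 3-sulfolene to a diene.

In the 4-bromophenyl member and the chloro member alike, the starting molecule is a five-membered ring of S1, C5, C4, C7 and C8. S1 carries two oxygens as a sulfone, C5 is a methylene, C4-C7 is drawn as a double bond, and C8 is a stereocentre with one hydrogen and the varied group. The bond changes are the same for both: C5-S1 and C8-S1 break, and no new bond forms between atoms that were apart. C5-C4 rises to a double bond, C7-C8 rises to a double bond, and C4-C7 drops to a single bond. S1 leaves with its two oxygens as sulfur dioxide. The one difference is the group on C8. The 4-bromophenyl member has a benzene ring bonded to C8 through one ring carbon, with bromine on the opposite ring carbon; the chloro member has a chlorine atom bonded straight to C8. Either way, the group sits directly on a reacting atom, one that loses its bond to S1. The remaining product is an open chain C5, C4, C7, C8 with a methylene end at C5, the group on C8, and a trans double bond as drawn at C7-C8.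

A barrier means, for both members, the height above the reactant at its lowest located minimum; both media use one set of geometries, optimised in the gas phase; every barrier below is an electronic energy at B3LYP-D3(BJ)/def2-SVP; two barriers that lie 1.0 kcal/mol or less apart count as too close to call.

The 4-bromophenyl member comes to a barrier of 15.7 kcal/mol in the gas phase, the chloro member to one of 16.6 kcal/mol: the two lie 0.9 kcal/mol apart, too close to call.

In a conductor-like polarizable continuum model of acetonitrile, the 4-bromophenyl member has a barrier of 16.6 kcal/mol and the chloro member one of 18.0 kcal/mol; the 4-bromophenyl member's is the lower by 1.4 kcal/mol.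

From the gas phase to the conductor-like model of acetonitrile the 4-bromophenyl member's barrier moves by +0.9 kcal/mol and the chloro member's by +1.4 kcal/mol; the gap between the two, counted as the chloro member's barrier less the 4-bromophenyl member's, changes from +0.9 kcal/mol to +1.4 kcal/mol, by 0.5 kcal/mol.

With 397 pairs of 293 reactions of this class counted, by size, the median move is 0.9 kcal/mol for a barrier and 0.7 kcal/mol for a gap, and eight gaps of ten move by 1.5 kcal/mol or less; the order that is called in the gas phase, in 225 pairs, stands in the conductor-like model of acetonitrile in 173, is turned round in 1 and is too close to call in 51; the count takes in this pair too.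

If a further pair of this class is in question, the gap in the gas phase stands for the gap in the conductor-like model of acetonitrile, give or take 1.5 kcal/mol in eight cases of ten; against a gap's 0.7 kcal/mol, a barrier's own median move is 0.9 kcal/mol: more, but not twice as much; none of these numbers says how accurate the continuum model is.

With 0.5 kcal/mol, the move of this pair's gap lies within the allowance of 1.5 kcal/mol; and an order that cannot be called in the gas phase is called in the conductor-like model of acetonitrile: the lower barrier is the 4-bromophenyl member's.

How often such an estimate holds was counted on some computed cases of the class; for further cases it may hold less often.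

Outside that comparison, on the same geometries, the more reliable ωB97M-V/def2-TZVP gives gas-phase barriers of 29.4 kcal/mol for the 4-bromophenyl member and 30.3 kcal/mol for the chloro member.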